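`C[S:6]Cc1ccco1.C=CC[CH2:4][Cl:9]`

The sulfur S6 of the sulfide carries a methyl group and a furfuryl group, a methylene bridge to a furan ring. C4 of the chloride is an unbranched methylene end that bears Cl9 and stands one carbon away from a terminal double bond. The reaction as drawn is `C[S:6]Cc1ccco1.C=CC[CH2:4][Cl:9]>>C=CC[CH2:4][S@+:6](C)Cc1ccco1.[Cl-:9]`. The step drawn here, read from left to right, is a bimolecular alkylation of a sulfide by an alkyl halide to a sulfonium salt. The new bond S6-C4 forms and C4-Cl9 breaks, so two neutral molecules give a sulfonium cation and a chloride anion.

From these structures one would expect little help at the electrophilic carbon C4. The forecaster reasoned that the double bond would stand too far off to conjugate with the forming transition state. The forecaster judged chloride a moderate leaving group, and it expected the carbon-chlorine bond to be strongly stretched at the saddle point. The forecaster thought sulfur a modest nucleophile toward alkyl chlorides. It reasoned that the furfuryl group would reduce the availability of the sulfur lone pair a little. The forecaster concluded that the barrier would lie somewhat above the middle of the range for a sulfide and an alkyl chloride. For the reaction energy, the forecaster reasoned that making a sulfonium cation and chloride from neutral partners would be intrinsically costly. It expected solvation to recover a large part of that cost but not all. The forecaster concluded that the separated ions would lie above the reactants.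

The question now is how high the saddle point lies. The level is ωB97M-V/def2-TZVP//B3LYP-D3(BJ)/ma-def2-SVP (with p functions on hydrogen) in a conductor-like polarizable continuum model of acetonitrile and the energies are given in electronic energy, unless something else is named; a barrier is counted from the separated molecules; the geometries were optimised in that medium too. The calculation finds a barrier in electronic energy above the separated molecules at ωB97M-V/def2-TZVP//B3LYP-D3(BJ)/ma-def2-SVP (with p functions on hydrogen) in a conductor-like polarizable continuum model of acetonitrile that comes to 22.3 kcal/mol. On the height of this climb: the blind forecast of 28.0 kcal/mol for the barrier in electronic energy above the separated molecules at ωB97M-V/def2-TZVP//B3LYP-D3(BJ)/ma-def2-SVP (with p functions on hydrogen) in a conductor-like polarizable continuum model of acetonitrile came out 5.7 kcal/mol too high.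

The same saddle point carries other numbers, one for each kind of energy. The first correction brings a barrier in electronic energy with zero-point energy above the separated molecules at ωB97M-V/def2-TZVP//B3LYP-D3(BJ)/ma-def2-SVP (with p functions on hydrogen) in a conductor-like polarizable continuum model of acetonitrile that comes to 22.0 kcal/mol. The enthalpy of activation is the enthalpy difference between the saddle point and the separated molecules, which counts the electronic energy together with zero-point and thermal vibrational terms. For this quantity the calculation has a barrier in enthalpy above the separated molecules at ωB97M-V/def2-TZVP//B3LYP-D3(BJ)/ma-def2-SVP (with p functions on hydrogen) in a conductor-like polarizable continuum model of acetonitrile that comes to 22.4 kcal/mol. The free energy comes in four forms, which differ in the treatment of low modes and in the standard state. The first form is a barrier in free energy (harmonic, 1 atm) above the separated molecules at ωB97M-V/def2-TZVP//B3LYP-D3(BJ)/ma-def2-SVP (with p functions on hydrogen) in a conductor-like polarizable continuum model of acetonitrile that comes to 33.0 kcal/mol. The second form is a barrier in free energy (low modes after Grimme, 1 atm) above the separated molecules at ωB97M-V/def2-TZVP//B3LYP-D3(BJ)/ma-def2-SVP (with p functions on hydrogen) in a conductor-like polarizable continuum model of acetonitrile that comes to 34.7 kcal/mol. The third form is a barrier in free energy (harmonic, 1 M) above the separated molecules at ωB97M-V/def2-TZVP//B3LYP-D3(BJ)/ma-def2-SVP (with p functions on hydrogen) in a conductor-like polarizable continuum model of acetonitrile that comes to 31.1 kcal/mol. The fourth form is a barrier in free energy (low modes after Grimme, 1 M) above the separated molecules at ωB97M-V/def2-TZVP//B3LYP-D3(BJ)/ma-def2-SVP (with p functions on hydrogen) in a conductor-like polarizable continuum model of acetonitrile that comes to 32.8 kcal/mol.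

The next question is what other levels make of the same geometries. The barrier in electronic energy above the separated molecules in a conductor-like polarizable continuum model of acetonitrile, always with the saddle point and the minima on both sides as optimised at B3LYP-D3(BJ)/ma-def2-SVP (with p functions on hydrogen), comes to 13.1 kcal/mol at B3LYP-D3(BJ)/ma-def2-SVP (with p functions on hydrogen), 23.7 kcal/mol at M06-2X/def2-TZVP, 19.8 kcal/mol at PBE0-D3(BJ)/def2-TZVP, 22.9 kcal/mol at ωB97X-D/def2-TZVP and 22.3 kcal/mol at ωB97M-V/def2-TZVP. The medium is the last thing to vary. Going from the gas phase to a conductor-like polarizable continuum model of dichloromethane at B3LYP-D3(BJ)/ma-def2-SVP (with p functions on hydrogen), both on the geometries optimised in a conductor-like polarizable continuum model of acetonitrile, in electronic energy, lowers the barrier, counted from the separated molecules, by 6.5 kcal/mol. Going from the gas phase to a conductor-like polarizable continuum model of acetonitrile at B3LYP-D3(BJ)/ma-def2-SVP (with p functions on hydrogen), both on the geometries optimised in a conductor-like polarizable continuum model of acetonitrile, in electronic energy, lowers the barrier, counted from the separated molecules, by 7.4 kcal/mol. Going from the gas phase to a conductor-like polarizable continuum model of water at B3LYP-D3(BJ)/ma-def2-SVP (with p functions on hydrogen), both on the geometries optimised in a conductor-like polarizable continuum model of acetonitrile, in electronic energy, lowers the barrier, counted from the separated molecules, by 7.6 kcal/mol.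

What remains is where the step leads. The path ends with a reaction energy in electronic energy between the minima at the two ends of the path at ωB97M-V/def2-TZVP//B3LYP-D3(BJ)/ma-def2-SVP (with p functions on hydrogen) in a conductor-like polarizable continuum model of acetonitrile that comes to -1.2 kcal/mol. The same path also carries a reaction energy in electronic energy between the minima at the two ends of the path at B3LYP-D3(BJ)/ma-def2-SVP (with p functions on hydrogen) in a conductor-like polarizable continuum model of acetonitrile that comes to -6.2 kcal/mol. The two sides differ by a reaction energy in electronic energy between the separate, relaxed molecules of the two sides at ωB97M-V/def2-TZVP//B3LYP-D3(BJ)/ma-def2-SVP (with p functions on hydrogen) in a conductor-like polarizable continuum model of acetonitrile that comes to 1.0 kcal/mol. The blind forecast of 9.0 kcal/mol for the reaction energy in electronic energy between the separate, relaxed molecules of the two sides at ωB97M-V/def2-TZVP//B3LYP-D3(BJ)/ma-def2-SVP (with p functions on hydrogen) in a conductor-like polarizable continuum model of acetonitrile came out 8.0 kcal/mol too high.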